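I start with the drawing: `C1CC(/[CH:7]=[CH:6]\[O:8][CH2:4][C:9]#[CH:2])C1>>C1CC([C@@H:7]([CH:2]=[C:9]=[CH2:4])[CH:6]=[O:8])C1`. A cyclobutyl ring sits on C7. C7 is double-bonded to C6, and C6 carries the ether oxygen O8. O8 is joined to the methylene carbon C4. C4 is joined to C9, and C9 is triple-bonded to the terminal carbon C2. On the right side of the arrow, C7 carries the cyclobutyl ring, the aldehyde carbon C6 and C2. C2, C9 and C4 make up the allene, with a methylene end at C4.

So I can name the changes. C7-C2 forms. O8-C4 breaks. C6-O8 rises to a double bond. C7-C6 drops to a single bond. C4-C9 rises to a double bond. C9-C2 drops to a double bond. That is my list, and I move on.

The step drawn here, read from left to right, is a propargyl Claisen-type [3,3]-sigmatropic rearrangement to an allene.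

Now I set out what one would expect from these structures. The forecaster reasoned that the step would run through a single cyclic transition state with no intermediate. It thought that making an allene from a linear alkyne would demand a little more than the simple allyl case. The forecaster expected O8-C4 to change ahead of C7-C2 because the weak ether bond should stretch readily. The forecaster concluded that a strongly exothermic step would still have a central transition state.

Now the path. The level is B3LYP-D3(BJ)/def2-SVP in the gas phase and the energies are given in electronic energy, unless something else is named; a barrier is counted from the minimum at the reactant end of the path. Bond orders are Wiberg bond orders in the IAO basis. I watch C7-C2 and O8-C4. 4% into the stretch of the path in which the bonds change, the electronic energy at B3LYP-D3(BJ)/def2-SVP in the gas phase stands at 15.6 kcal/mol above the minimum at the reactant end of the path; C7-C2 is 2.64 Å long (bond order 0.05), O8-C4 is 1.47 Å long (0.88).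

Where does the transition state lie? The transition state lies at 39% of the stretch of the path in which the bonds change.

I want its height next. The calculation gives a barrier in electronic energy above the minimum at the reactant end of the path at ωB97M-V/def2-TZVP//B3LYP-D3(BJ)/def2-SVP in the gas phase that comes to 30.7 kcal/mol. It also gives a barrier in electronic energy above the minimum at the reactant end of the path at B3LYP-D3(BJ)/def2-SVP in the gas phase that comes to 26.3 kcal/mol. The blind forecast of 30.0 kcal/mol for the barrier in electronic energy above the minimum at the reactant end of the path at B3LYP-D3(BJ)/def2-SVP in the gas phase was 3.7 kcal/mol too high.

How far have the two bonds moved at the transition state? The blind forecast that the transition state would be central does not hold: the two forming and breaking bonds have made 38% of their change in bond order at the transition state, on average: by that measure (under 40% early, over 60% late) it is early; where it lies on the way, in per cent of the stretch, is another measure.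

Which bond moves first, O8-C4 or C7-C2? The blind forecast that O8-C4 would change before C7-C2 along the path has the numbers leaning in its favour: the bond orders put O8-C4 ahead, though not by enough on every measure for a firm call.

Now the shape of the path. The forecast that the path would run in one stage holds: along the path the bonds change in one stage.

I look again at C7-C2 and O8-C4. 49% into the stretch of the path in which the bonds change, the electronic energy at B3LYP-D3(BJ)/def2-SVP in the gas phase stands at 24.6 kcal/mol above the minimum at the reactant end of the path; C7-C2 is 2.13 Å long (bond order 0.44), O8-C4 is 1.91 Å long (0.37).

The point at 49% of that stretch is not the path's end: its energy stands 49.2 kcal/mol above the minimum at the product end of the path. The step carries a reaction energy of -24.6 kcal/mol in electronic energy between the minima at the two ends of the path at B3LYP-D3(BJ)/def2-SVP in the gas phase.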